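The bond to break in `COC(OC)[C@H:6]1[C:8](=O)[CH:5]=[C:9]1c1ccccc1>>COC(OC)/[CH:6]=[C:9](\c1ccccc1)[CH:5]=[C:8]=O` is C8-C6, and the bonds to be made grow out of ones already there: C8-C5 rises to a double bond, C9-C6 rises to a double bond, and C5-C9 drops to a single bond. No two atoms that stand apart in the reactant become joined. The reactant is a cyclobutenone, a four-membered carbon ring that holds a ketone and one carbon-carbon double bond. C8 is the carbonyl carbon, and its ring neighbours are C5 and C6. C5 bears a hydrogen and is drawn doubly bonded to C9, which carries a phenyl group. C6 is the one stereogenic atom of the reactant; it bears a hydrogen and a dimethoxymethyl group, and it is joined to C9 as well as to C8. The product is a vinylketene, an open chain with no ring left but the phenyl group. New in it is the ketene unit, in which C8 is doubly bonded to C5 and to its oxygen. Also new is the stereogenic double bond between C6 and C9: C6 now bears the hydrogen and the dimethoxymethyl group, C9 the phenyl group, and these two groups are drawn on the same side of that double bond.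

A card (a summary in numbers, counted over reactions of one class) of this reaction's class rests on 31 reactions that we have computed ourselves; each is, as drawn, an electrocyclic ring opening of a cyclobutenone to a vinylketene; these reactions all start from a cyclobutenone with one group or two groups at position 4 and a substituted alkyl group at position 3 or 4; where a reaction has more than one path, the card counts the one that forms the new stereogenic double bond in the (Z) form. All energies here are electronic, at ωB97M-V/def2-TZVP//B3LYP-D3(BJ)/def2-SVP in the gas phase, and a barrier is measured from the minimum at the reactant end of the path. The card's barriers: median 30.5 kcal/mol; eight in ten from 24.9 kcal/mol to 32.5 kcal/mol. Tried on its own members, each left out in turn, the median of the others misses the calculated barrier by 3.1 kcal/mol on the mean; 45% of these estimates lie within two kcal/mol. This reaction's own estimate, made without it, is 30.7 kcal/mol. The calculation on this reaction itself puts the barrier at 27.5 kcal/mol. This reaction's barrier falls inside the span of eight of ten of the card's barriers. The estimate came out 3.2 kcal/mol too high, a miss about as large as the card's mean error of 3.1 kcal/mol. At the saddle point, in eight of ten of the card's reactions C8-C6 measures between 2.09 Å and 2.18 Å; the card's estimate is 2.12 Å, the calculated length 2.13 Å.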